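The forecaster saw two drawn structures and the list of bonds that change. It saw no energy, no distance and no geometry of the saddle point.

What do the structures show? The reactant is `Nc1cn[nH]c1`, a five-membered ring with an amino group on one of its carbons. With labels it reads `c1n[nH][cH:4]c1[NH2:3]`. H4 sits on the ring carbon C4, and N3 is the nitrogen of the amino group. In the step C4-H4 breaks and N3-H4 forms. The product, `c1n[nH][c-:4]c1[NH3+:3]`, is drawn with a positive formal charge on N3 and a negative one on C4.

How did the forecaster reason from there? The forecaster pictured the hydrogen bridging between carbon and nitrogen in a tight arrangement of three centres. It reasoned that the two charges of the product would find little support without a solvent, and that the in-plane lone pair on carbon could not be spread over the ring. The forecaster concluded that the product should lie high above the reactant, so the transition state was expected to be late. The forecaster argued that poor overlap in the bridge would add to the cost of the climb, so a very high barrier was expected. For the geometry it reasoned that the bond to carbon should already be stretched, while the bond to nitrogen should be closer to its final length.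

How long are the two bonds at the saddle point? The bond to carbon starts from a C4-H4 distance of 1.09 Å at the reactant end of the path. The optimised saddle point has a C4-H4 distance of 1.55 Å at the transition state. On this bond, the forecast of 1.38 Å for C4-H4 was 0.17 Å too short. The bond to nitrogen is found with an N3-H4 distance of 1.29 Å, and the path ends with an N3-H4 distance of 1.04 Å at the product end of the path. The blind forecast of 1.28 Å for N3-H4 at the transition state was 0.01 Å too short, which counts as a hit.

How high is the climb? A word on the convention: barriers are counted from the minimum at the reactant end of the path; unless something else is named they are given in electronic energy, in the gas phase, at ωB97M-V/def2-TZVP//B3LYP-D3(BJ)/def2-SVP. The calculation gives a 73.3 kcal/mol barrier in electronic energy above the minimum at the reactant end of the path at ωB97M-V/def2-TZVP//B3LYP-D3(BJ)/def2-SVP in the gas phase. For the height, the blind forecast of 68.0 kcal/mol for the barrier in electronic energy above the minimum at the reactant end of the path at ωB97M-V/def2-TZVP//B3LYP-D3(BJ)/def2-SVP in the gas phase was 5.3 kcal/mol too low. The other end of the path is described by a reaction energy in electronic energy between the minima at the two ends of the path at ωB97M-V/def2-TZVP//B3LYP-D3(BJ)/def2-SVP in the gas phase that comes to 60.2 kcal/mol.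

How far have the bonds come at the top? Here bond orders are Wiberg bond orders in the IAO basis and charges are IAO charges, at B3LYP-D3(BJ)/def2-SVP. In the calculation N3-H4 has made 58% of its change in bond order at the transition state, and C4-H4 has made 60% of its change in bond order. The same structure shows a synchronicity of 0.98 at the transition state. As to where the saddle point stands on the path, the blind forecast that the transition state would be late does not hold: this is a central transition state.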